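In `C[O:4][CH:2](O)[CH2:6][C:7]#N>>O[CH:2]=[CH2:6].C[O:4][C:7]#N`, O4-C7 forms, C6-C7 breaks, C2-O4 breaks, and C2-C6 rises to a double bond. The class of this step gathers steps that start from one molecule, drawn from two public data sets and recomputed alike, in each of which, as here, a carbon-oxygen bond forms, a carbon-carbon bond breaks, a carbon-oxygen bond breaks and a carbon-carbon single bond becomes a double bond. For the class it counts which bonds change and which of them share an atom, nothing else in the molecule; no member has more than 10 non-hydrogen atoms. The reactant is a hemiacetal: C2 bears one hydrogen, a hydroxyl group, the methoxy oxygen O4 and the methylene carbon C6. C6 bears two hydrogens and links C2 to C7, the carbon of the cyano group. O4 also carries the methyl group. C7 is triply bonded to nitrogen and has C6 as its one further neighbour. The four reacting atoms run as a chain, O4, C2, C6, C7, and its two ends, O4 and C7, are not bonded in the reactant. At the saddle point O4, C2, C6 and C7 form a ring of four atoms. One molecule gives two products. Vinyl alcohol has the new double bond between C2 and C6, with the hydroxyl group on C2 and C6 as a methylene end. Methyl cyanate has the new bond between O4 and C7, which places the methoxy group on the cyano carbon. Counted from the minimum at the reactant end of the path: electronic energies, gas phase, geometries from B3LYP-D3(BJ)/def2-SVP throughout. From M06-2X/def2-TZVP to ωB97M-V/def2-TZVP this step's barrier goes from 77.1 kcal/mol to 74.0 kcal/mol: by -3.1 kcal/mol. The 343 steps of its class computed alike show -2.2 kcal/mol in the median for that change, eight of ten between -3.1 kcal/mol and -0.5 kcal/mol: this step lies at the lower edge of that span. With the median of the class added, the barrier at M06-2X/def2-TZVP met the one at ωB97M-V/def2-TZVP within 1.7 kcal/mol in eight of ten or more of the counted steps; the same sum and allowance serve for a next step computed alike. If nothing is added, this step's barrier at M06-2X/def2-TZVP is 3.1 kcal/mol off the one at ωB97M-V/def2-TZVP; once the median is added the distance is 0.9 kcal/mol (the sum: 74.9 kcal/mol): within the allowance. This step belongs to the 343 steps counted.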